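`C[C:5]1=[C:3](OC(F)(F)F)[CH2:6][O:9][S@:1](=O)[CH2:7]1`

Let us begin with the ring of atoms in which the bonds change, and read it round on the board: S1, C7, C5, C3, C6, O9, and back to S1. That is a ring of six atoms, and the molecule is `C[C:5]1=[C:3](OC(F)(F)F)[CH2:6][O:9][S@:1](=O)[CH2:7]1`. C5 carries a methyl group, C3 carries the trifluoromethoxy group, and S1 carries an oxygen outside the ring. C5 and C3 share the one carbon-carbon double bond of the ring.

Now we write the reaction as drawn, `C[C:5]1=[C:3](OC(F)(F)F)[CH2:6][O:9][S@:1](=O)[CH2:7]1>>C[C:5]([C:3](OC(F)(F)F)=[CH2:6])=[CH2:7].O=[S:1]=[O:9]`. Two bonds break, C7-S1 and C6-O9, and the ring comes apart into two molecules, `[CH2:7]=[C:5](C)[C:3](=[CH2:6])OC(F)(F)F` and `O=[S:1]=[O:9]`. Going round the ring again: C7-C5 rises to a double bond, C3-C6 rises to a double bond, C5-C3 drops to a single bond, and O9-S1 rises to a double bond.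

There is a fork here, and the bonds alone do not show it. Both paths start from this one reactant, both end at the same pair of molecules, and both change the same bonds. At the transition state the reacting atoms form a ring of six atoms on either path. What separates the paths is a name: one is endo, the other exo.

We put three questions on the board. How far apart are the atoms of the two breaking bonds at each transition state? How high is each barrier? And what tells one transition state from the other?

We follow the endo path to its saddle point, where the optimised structure has C7-S1 at 2.23 Å and C6-O9 at 1.97 Å at the endo transition state. The saddle point of the exo path has C7-S1 at 2.31 Å and C6-O9 at 1.94 Å at the exo transition state. Next we ask how far each bond has come, and for that we need a scale: bond orders are Wiberg bond orders in the IAO basis, at B3LYP-D3(BJ)/def2-SVP. As for the place of these saddle points along the path, the transition state is central in both paths. The two paths are about the same in the C6-O9 distance, the share of its change in bond order that C7-S1 has made and the share of its change in bond order that C6-O9 has made, all at the transition state. That leaves one distance for us to look at, the one between C7 and S1. C7-S1 at the exo transition state, 2.31 Å, is longer than that bond at the endo transition state, 2.23 Å.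

Now we turn to the energies. The setting, unless another is named: electronic energy, ωB97M-V/def2-TZVP//B3LYP-D3(BJ)/def2-SVP, the gas phase, with a barrier measured from the reactant at its lowest located minimum. What do the two paths give for the overall reaction? The reaction energy in electronic energy between the separate, relaxed molecules of the two sides at ωB97M-V/def2-TZVP//B3LYP-D3(BJ)/def2-SVP in the gas phase on the endo path, 8.7 kcal/mol, and that on the exo path, 8.7 kcal/mol, are about the same. And how high do the two saddle points stand? Going from the endo path to the exo path raises the barrier in electronic energy above the reactant at its lowest located minimum at ωB97M-V/def2-TZVP//B3LYP-D3(BJ)/def2-SVP in the gas phase by 2.2 kcal/mol, from 24.3 kcal/mol to 26.5 kcal/mol. On this comparison, the endo path is favoured over the exo path, of the paths computed. We also look at the energies from the method that gave the geometries, where the barrier in electronic energy above the reactant at its lowest located minimum at B3LYP-D3(BJ)/def2-SVP in the gas phase on the endo path, 20.4 kcal/mol, is lower than that on the exo path, 21.6 kcal/mol.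

Does the barrier go along with the C7-S1 distance at the transition state?

In this pair the lower barrier in electronic energy above the reactant at its lowest located minimum at ωB97M-V/def2-TZVP//B3LYP-D3(BJ)/def2-SVP in the gas phase goes with the shorter C7-S1 distance at the transition state.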